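We begin with the rings and the way they are joined. In `[c:3]1([n:6]([c:7](cc1)[CH3:4])-[c:1]1[c:10](sc([cH:9]1)-c1ccccc1)[C:8](=O)O)[CH:2]1CCCCC1`, compound P, a thiophene carries at its carbon C1 the nitrogen N6 of a pyrrole, and a phenyl ring sits on the thiophene carbon bonded to C9. In `c1cc(N2CCN(C)CC2)ccc1Nc1nccc(-c2c[c:19](C(N)=[O:11])[c:18]([nH:20]2)-[c:17]2[cH:13]c(cc[c:14]2[CH3:16])Cl)n1`, compound Q, a benzene ring carries at C17 the carbon C18 of a pyrrole, and that pyrrole leads on through a pyrimidine, an amine nitrogen and a further benzene ring to a piperazine with a methyl group.

In each the step is a turn around the bond that joins two aromatic rings, by way of the flat form.

Let us list what is alike at the moving part. Each axis is a single bond from a pyrrole to a second aromatic ring, each has a methyl group on the ring at one end, and each has an acyl group on the ring at the other end. Now we list what differs. The axis of compound P ends in a ring nitrogen, the pyrrole there holds the methyl group and a cyclohexane ring, and the thiophene holds a carboxylic acid. The axis of compound Q runs between carbons, the benzene ring holds the methyl group, the pyrrole holds an amide, and the pyrrole meets the axis at a carbon bonded to its ring nitrogen. The chlorine of compound Q sits on the benzene ring away from the axis.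

Energies and coordinates rest on OrbMol v2 (a neural network potential).

We take compound P first and read the flanks of its axis. Next to the axis of compound P, C10 bears an acyl carbon, C9 bears a hydrogen, C7 bears a methyl group and C3 bears a branched alkyl carbon. Which atoms meet as the rings sweep through the shared plane? At the saddle point C7 of compound P faces C9 and C3 faces C10. How far does the sweep carry the rings? The angle between the two ring planes of compound P is about 75° at the start, 10° at the transition state and about 70° at the end. Where C7 of compound P passes C9, the nearest approach is H4···H9 at 1.88 Å. We now look beyond the bond itself. C3-C2 of compound P turns as well on the way, and a turn about C10-C8 of compound P comes with the motion.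

We turn to the energies. Barriers count from the starting minimum, as gas-phase electronic energy. We write down a barrier of 26.8 kcal/mol for compound P. One starting conformer of each molecule was followed. End minus start of compound P comes to 0.7 kcal/mol, and the two count as level.

Compound Q goes on the board next, and we read it the same way. Of the four atoms beside the axis of compound Q, C19 bears an acyl carbon, N20 bears a hydrogen, C14 bears a methyl group and C13 bears a hydrogen. In the flat form of compound Q C14 lines up with N20, and C13 with C19. At the start the twist about C17-C18 of compound Q is about 50°, at the transition state 2°, at the end about 55°. The torsion C14-C17-C18-C19 of compound Q is 175° at the saddle point. We mark the contacts on both edges of the ring pair. Where C14 of compound Q passes N20, the nearest approach is H16···H20 at 1.91 Å. Where C13 of compound Q passes C19, the nearest approach is H13···O11 at 2.05 Å. The joint and its neighbouring angle come next on our list. C17-C18 of compound Q keeps the value 1.48 Å from start to end. The angle C17-C18-N20 of compound Q goes from 120° at the start to 122° in the transition structure and to 119° at the end. The board now gives a barrier of 5.6 kcal/mol for compound Q. End minus start of compound Q comes to 0.0 kcal/mol, and the two count as level.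

The potential stands in for ωB97M-V in def2-TZVPD.

We set the two values beside each other. The barrier of compound P is 21.2 kcal/mol higher than that of compound Q. We keep in view the phenyl ring on compound P and the long chain of rings on compound Q. The molecules differ in more than the groups next to the axis. We stop the board at this pair of paths. Each molecule has one computed transition state here, and more may exist.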